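We begin at the reactant end of the path, with every bond as drawn, and we put the whole step on the board: `O=[S@@:9]1[CH2:1][CH:8]=[CH:3][C@H:4](c2ccccc2Cl)[O:7]1>>O=[S:9]=[O:7].Clc1ccccc1/[CH:4]=[CH:3]/[CH:8]=[CH2:1]`.

The step drawn here, read from left to right, is a retro-hetero-Diels-Alder loss of sulfur dioxide from a sultine to a diene.

Let us read the sultine ring atom by atom, taking our time. S9 carries an oxygen outside the ring and is bonded to two ring atoms, C1 and O7. C1 is a methylene carbon with two hydrogens, and it is bonded to C8. C8 is double-bonded to C3, and each of these two carbons holds one hydrogen. C3 is bonded to C4, which holds one hydrogen and the aryl group, a phenyl ring with chlorine on the carbon next to the point of attachment. C4 is bonded to O7, and O7 is bonded back to S9. That makes six ring atoms.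

Now the right-hand side of the arrow. Two bonds of the ring must break, C1-S9 and C4-O7. In the drawing, C1-C8 rises to a double bond, C3-C4 rises to a double bond, and C8-C3 drops to a single bond. O7-S9 rises to a double bond as well. S9 stays bonded to both of its oxygens, and those three atoms leave as sulfur dioxide. C1, C8, C3 and C4 remain as the four-carbon chain of the diene, with the aryl group on C4.

Two conventions go on the board next. What follows is electronic energy at B3LYP-D3(BJ)/def2-SVP in the gas phase wherever nothing else is named, with each barrier counted from the minimum at the reactant end of the path. Also, by bond order is meant the Wiberg bond order in the IAO basis, by charge the IAO charge.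

The bonds to watch are C1-S9 and C4-O7. At 1% of the stretch of the path in which the bonds change the electronic energy at B3LYP-D3(BJ)/def2-SVP in the gas phase is 4.1 kcal/mol above the minimum at the reactant end of the path, with C1-S9 at 1.89 Å (bond order 0.79), C4-O7 at 1.47 Å (0.88).

At the transition state the reacting atoms form a ring of six atoms, and its shape is endo. Where does the transition state lie? The transition state comes at 43% of the stretch of the path in which the bonds change.

How high does it stand? The climb comes out as a 16.7 kcal/mol barrier in electronic energy above the minimum at the reactant end of the path at B3LYP-D3(BJ)/def2-SVP in the gas phase. Beside it stands a 20.0 kcal/mol barrier in electronic energy above the minimum at the reactant end of the path at ωB97M-V/def2-TZVP//B3LYP-D3(BJ)/def2-SVP in the gas phase.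

How far have the two breaking bonds come at that point? The two breaking bonds have made 51% of their change in bond order at the transition state, on average: by that measure (under 40% early, over 60% late) it is central; where it lies on the way, in per cent of the stretch, is another measure. The path has a single stage.

Back to C1-S9 and C4-O7, on the product side of the saddle point. At 98% of the stretch of the path in which the bonds change the electronic energy at B3LYP-D3(BJ)/def2-SVP in the gas phase is 6.9 kcal/mol above the minimum at the reactant end of the path, with C1-S9 at 2.78 Å (bond order 0.10), C4-O7 at 2.57 Å (0.05). At 98% of that stretch the path is not yet at its end: the energy there lies 2.2 kcal/mol above the minimum at the product end of the path. The step comes with a reaction energy in electronic energy between the minima at the two ends of the path at B3LYP-D3(BJ)/def2-SVP in the gas phase that comes to 4.7 kcal/mol.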